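The first thought on seeing the two structures is of charge: two neutral partners on the left, a cation and a bromide anion on the right, `C(C[N:3]1CCN(CC1)C)#Cc1cc(C)cc(N)n1.C([CH2:9][Br:8])=C>>Nc1nc(C#CC[N+:3]2([CH2:9]C=C)CCN(C)CC2)cc(c1)C.[Br-:8]`. The change drawn is an SN2 attack on an alkyl halide by a tertiary amine. The substrate holds a six-membered ring with two nitrogen atoms and a pyridine ring carrying an amino and a methyl group, with an alkyne in the chain between the rings. C9 is the methylene carbon of the allyl bromide and carries Br8. The new bond N3-C9 forms and C9-Br8 breaks.

The forecaster pictured N3 attacking C9 from the back while bromide left. The forecaster argued that only the attraction between the positive nitrogen and the departing bromide should ease the developing charges. The transition state was therefore expected to be polar and late. Bromide should leave readily, and the carbon-bromine bond should be weak. The forecaster thought the vinyl group would lower the barrier by overlap of its pi system with the p-like orbital at C9. C9 should also be open to attack. The forecaster reasoned that N3 would be a somewhat weaker nucleophile than a simple trialkylamine because its propargylic arm carries the alkynyl pyridine. From these factors the forecaster inferred one figure for the barrier. The carbon-bromine bond should be clearly stretched at the transition state. The forecaster expected the nitrogen-carbon bond to be clearly longer than its final value but short on account of the late character.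

Both geometries and energies come from OrbMol v2, a neural network potential. Throughout, barriers count from the complex of the two partners, in gas-phase electronic energy, save where noted. The step has a barrier of 22.7 kcal/mol. The blind guess of 17.0 kcal/mol for the barrier ended up 5.7 kcal/mol too low. The path began from one starting conformer.

GFN2-xTB supplied the Wiberg bond orders and the charges. The two changing bonds carry a bond order of 0.35 for N3-C9 at the saddle point and a bond order of 0.44 for C9-Br8. The calculation also has N3-C9-Br8 at 164° at the transition state.

Now the geometry of the bond to bromine. The reactant side shows C9-Br8 measuring 1.97 Å at the path's start, and the saddle point shows a C9-Br8 length of 2.58 Å in the transition structure. The guess of 2.50 Å for C9-Br8 was 0.08 Å too short.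

The bond to nitrogen comes next. The product side shows N3-C9 at 1.52 Å at the product end of the path, and the saddle point shows N3-C9 of length 1.99 Å at the saddle point. The guess of 2.08 Å for N3-C9 was 0.09 Å too long. The potential stands in for ωB97M-V with def2-TZVPD.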